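I read the groups off the drawing of the step: `CC(C)[N:2]=[N+:9]=[N-:3].O=[N+]([O-])[C:8]1=[CH:1]CCC1>>CC(C)[N:2]1[N:9]=[N:3][C@H:1]2CCC[C@@:8]12[N+](=O)[O-]`. I take the left partner. An isopropyl group sits on N2. N9 stands in the middle of the three nitrogens and carries the formal plus charge. N3 is the end nitrogen and carries the formal minus charge. N2 and N3 are the two ends of that chain, and N9 is bonded to both. Now the right partner. A nitro group sits on C8. C8 has no hydrogen, and C1 carries one. C8 and C1 are joined by the double bond, and both belong to a ring of carbons. That ring has five atoms as drawn. Next to C1 stands a methylene of the ring, and next to C8 stands another.

The step drawn here, read from left to right, is a 1,3-dipolar cycloaddition of an azide to an alkene.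

I go through what the drawing demands. N2 ends up bonded to C8, the carbon with the nitro group. N3 ends up bonded to C1, the carbon with the hydrogen. So two bonds form, N2-C8 and N3-C1. C8-C1 drops to a single bond. N2-N9 drops to a single bond. The nitro group stays on C8, and the isopropyl group stays on N2. The product carries a new five-membered ring, fused to the old carbon ring. C1 and C8 both become stereocentres in the product.

I want the position of the transition state, its height, and how far the forming bonds have come there. I fix the terms now. Here the level is B3LYP-D3(BJ)/def2-SVP in the gas phase, energies are told in electronic energy and a barrier is measured from the complex of the two partners, save where something else is named. By bond order is meant the Wiberg bond order in the IAO basis.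

I look at N2-C8 and N3-C1. Once 3% of the stretch of the path in which the bonds change lies behind, the electronic energy at B3LYP-D3(BJ)/def2-SVP in the gas phase has come to 7.7 kcal/mol above the complex of the two partners; N2-C8 measures 2.50 Å (bond order 0.05), N3-C1 measures 2.53 Å (0.07).

Where does the transition state lie? The transition state comes at 44% of the stretch of the path in which the bonds change. How high does it stand? The calculation finds a barrier that comes to 17.7 kcal/mol above the complex of the two partners, in electronic energy at B3LYP-D3(BJ)/def2-SVP in the gas phase. Beside it stands a barrier that comes to 21.5 kcal/mol above the complex of the two partners, in electronic energy at ωB97M-V/def2-TZVP//B3LYP-D3(BJ)/def2-SVP in the gas phase. How far have the forming bonds come there? Early or late is judged here by the bond orders: on average the two forming bonds have come 36% of their way at the transition state (early under 40%, late over 60%), which makes it early; the place on the way, in per cent of the stretch, is a second measure. The path runs in one stage.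

I return to N2-C8 and N3-C1. Once 76% of the stretch of the path in which the bonds change lies behind, the electronic energy at B3LYP-D3(BJ)/def2-SVP in the gas phase has come to 3.6 kcal/mol above the complex of the two partners; N2-C8 measures 1.85 Å (bond order 0.67), N3-C1 measures 1.66 Å (0.83). The path goes on beyond the point at 76% of that stretch: the energy there is still 25.9 kcal/mol above the minimum at the product end of the path. In the calculation the step has a reaction energy that comes to -22.3 kcal/mol between the minima at the two ends of the path, in electronic energy at B3LYP-D3(BJ)/def2-SVP in the gas phase.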